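`CO[C@@H]1[C@@H](C=O)[C@@:9]2(C)[N:1]=[CH:5][C@@H:3]1[N:4]=[N:7]2`

How high is the barrier of this step, when one saddle point seems to come with several different numbers?

Let us start with what the drawing shows. C9 carries a methyl group and is bonded to N1, to N7 and to the ring carbon that bears the aldehyde group. C3 carries a hydrogen and is bonded to N4, to C5 and to the ring carbon that bears the methoxy group. N4 and N7 are joined by a double bond and bridge C3 and C9, while N1 is joined by a double bond to C5. The step as drawn is `CO[C@@H]1[C@@H](C=O)[C@@:9]2(C)[N:1]=[CH:5][C@@H:3]1[N:4]=[N:7]2>>CO[C@@H]1[C@@H](C=O)[C:9](C)=[N:1][CH:5]=[CH:3]1.[N:4]#[N:7]`. The step drawn here, read from left to right, is a retro-Diels-Alder loss of dinitrogen from the bicyclic adduct of an azine and an alkene.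

Two bonds break, C9-N7 and N4-C3, and N4 and N7 leave as dinitrogen. In the ring that stays, C9-N1 rises to a double bond, C3-C5 rises to a double bond and C5-N1 drops to a single bond.

The forecaster reasoned that two carbon-nitrogen single bonds go in exchange for the third bond of dinitrogen and two new conjugated pi bonds. The forecaster expected dinitrogen to be the main driving force of the reaction energy. It reasoned that the transition state should already enjoy much of the developing triple bond. The forming azadiene should be a good leaving partner and should lower the barrier relative to an all-carbon diene.

Now for the numbers, and one convention comes before them: unless something else is named, an energy here is an electronic energy at ωB97M-V/def2-TZVP on geometries from B3LYP-D3(BJ)/def2-SVP in the gas phase and a barrier is counted from the reactant at its lowest located minimum. On that footing the step has a barrier that comes to 9.6 kcal/mol above the reactant at its lowest located minimum, in electronic energy at ωB97M-V/def2-TZVP//B3LYP-D3(BJ)/def2-SVP in the gas phase. On the height of this climb, the blind forecast of 19.0 kcal/mol for the barrier in electronic energy above the reactant at its lowest located minimum at ωB97M-V/def2-TZVP//B3LYP-D3(BJ)/def2-SVP in the gas phase was 9.4 kcal/mol too high.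

That is the bare figure, and the other kinds of energy start from it. Next in line comes a barrier that comes to 7.8 kcal/mol above the reactant at its lowest located minimum, in electronic energy with zero-point energy at ωB97M-V/def2-TZVP//B3LYP-D3(BJ)/def2-SVP in the gas phase. After that stands a barrier that comes to 8.1 kcal/mol above the reactant at its lowest located minimum, in enthalpy at ωB97M-V/def2-TZVP//B3LYP-D3(BJ)/def2-SVP in the gas phase. With free energy we meet a barrier that comes to 7.5 kcal/mol above the reactant at its lowest located minimum, in free energy (harmonic, 1 atm) at ωB97M-V/def2-TZVP//B3LYP-D3(BJ)/def2-SVP in the gas phase.

The treatment of low modes after Grimme places each vibration's entropy between that of a harmonic oscillator and that of a free rotor, the softer the vibration the closer to the rotor, while zero-point energy and enthalpy stay harmonic. With that treatment the saddle point shows a barrier that comes to 7.6 kcal/mol above the reactant at its lowest located minimum, in free energy (low modes after Grimme, 1 atm) at ωB97M-V/def2-TZVP//B3LYP-D3(BJ)/def2-SVP in the gas phase. The standard state remains, and it gives a barrier that comes to 7.5 kcal/mol above the reactant at its lowest located minimum, in free energy (harmonic, 1 M) at ωB97M-V/def2-TZVP//B3LYP-D3(BJ)/def2-SVP in the gas phase. Its companion after Grimme is a barrier that comes to 7.6 kcal/mol above the reactant at its lowest located minimum, in free energy (low modes after Grimme, 1 M) at ωB97M-V/def2-TZVP//B3LYP-D3(BJ)/def2-SVP in the gas phase.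

Where does the count begin? The reactant is a single molecule, and the path has its own minimum at the reactant end. Counted from there, the step has a barrier that comes to 9.6 kcal/mol above the minimum at the reactant end of the path, in electronic energy at ωB97M-V/def2-TZVP//B3LYP-D3(BJ)/def2-SVP in the gas phase.

Now to where the step leads. The path ends with a reaction energy that comes to -37.3 kcal/mol between the minima at the two ends of the path, in electronic energy at ωB97M-V/def2-TZVP//B3LYP-D3(BJ)/def2-SVP in the gas phase. The geometry method gives a reaction energy that comes to -35.7 kcal/mol between the minima at the two ends of the path, in electronic energy at B3LYP-D3(BJ)/def2-SVP in the gas phase. The step also has a reaction energy that comes to -34.9 kcal/mol between the separate, relaxed molecules of the two sides, in electronic energy at ωB97M-V/def2-TZVP//B3LYP-D3(BJ)/def2-SVP in the gas phase. The blind forecast of -50.0 kcal/mol for the reaction energy in electronic energy between the separate, relaxed molecules of the two sides at ωB97M-V/def2-TZVP//B3LYP-D3(BJ)/def2-SVP in the gas phase was 15.1 kcal/mol too low.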